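`C=[C:3]([O:2]C)/[C:6](N)=[CH:5]\C`

The forecaster thought first of a methoxy shift: it pictured O2 bridging C3 and C5 at the transition state. For my own reference, the reaction is `C=[C:3]([O:2]C)/[C:6](N)=[CH:5]\C>>C=[C:3]=[C:6](N)[CH:5](C)[O:2]C`, going between `C=C(OC)/C(N)=C\C` and `C=C=C(N)C(C)OC`.

What the drawings alone say. In the reactant, O2 sits on C3, and C3 also carries a terminal methylene group by a double bond. C6 bears the amino group and is double-bonded to C5, which bears a methyl group. In the product, O2 sits on C5. Between the two drawings C5-O2 forms and C3-O2 breaks. C6-C5 drops to a single bond, and C3-C6 rises to a double bond. The reacting atoms O2, C3, C6 and C5 make a ring of four atoms at the saddle point.

Now the reasoning behind the guesses. The forecaster reasoned that such a shift of one atom over a three-carbon frame should be intrinsically difficult, since the oxygen would have to span a wide gap with only weak support from the pi system. The forecaster argued that the amino group on C6 should help, in the mistaken belief that positive charge left on the carbon frame could spread onto nitrogen if the migrating oxygen took some negative charge; C6 is the middle carbon of the allyl unit, and such a charge is shared by the ends, C3 and C5. It thought the methoxy oxygen would be a reasonable leaving and attacking group, and it thought the methyl group on C5 might favour some cation character there. The forecaster concluded that the barrier would be one that can be overcome, though with difficulty. On the geometry, the forecaster expected a stretched C3-O2 bond, and it expected C5-O2 to be somewhat longer than that. The forecaster judged that the step would cost some energy, because an allene is made and conjugation is given up. Its guess for the position of the transition state was central.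

Then the calculation, geometry before energies. The saddle point shows 1.96 Å for C5-O2 and 1.89 Å for C3-O2 at the transition state. A note on terms: by bond order is meant the Wiberg bond order in the IAO basis, by charge the IAO charge, at B3LYP-D3(BJ)/def2-SVP on the data set's geometries. The two carbon-oxygen bonds have a bond order of 0.48 for C5-O2 at the transition state and a bond order of 0.45 for C3-O2. In the carbon frame the calculation gives a bond order of 1.23 for C6-C5 and a bond order of 1.49 for C3-C6. On how much each carbon-oxygen bond has changed: C5-O2 has made 50% of its change in bond order, and C3-O2 has made 59% of its change in bond order. The charges give O2 with a charge of -0.43 e, next to C3 with a charge of 0.14 e and C5 with a charge of 0.08 e.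

Convention for the energies: barriers are counted from the reactant as the data set optimised it on its own; unless something else is named they are given in electronic energy, in the gas phase, at B3LYP-D3/TZVP. The saddle point and the energies, at B3LYP-D3/TZVP, come from the RGD1 data set, which assigned the saddle point to this reaction with a trained classifier and reports no path followed from it at a DFT level; ours, on the data set's geometries, are the bond orders and charges, at B3LYP-D3(BJ)/def2-SVP. The calculation gives a barrier in electronic energy at B3LYP-D3/TZVP in the gas phase (above the reactant as the data set optimised it on its own) that comes to 77.2 kcal/mol. For the balance of the two sides it gives a reaction energy in electronic energy at B3LYP-D3/TZVP in the gas phase (between the molecules of the two sides, each as the data set optimised it on its own) that comes to 13.7 kcal/mol. For the way back it gives a reverse barrier in electronic energy at B3LYP-D3/TZVP in the gas phase (above the product as the data set optimised it on its own) that comes to 63.5 kcal/mol.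

Verdicts, item by item. On the forming bond: the blind forecast of 2.15 Å for C5-O2 at the transition state was 0.19 Å too long. On the breaking bond: the forecast of 2.05 Å for C3-O2 was 0.16 Å too long. On the position of the saddle point: the blind forecast that the transition state would be central holds: the saddle point is central. On the barrier: the blind forecast of 40.0 kcal/mol for the barrier in electronic energy at B3LYP-D3/TZVP in the gas phase (above the reactant as the data set optimised it on its own) was 37.2 kcal/mol too low.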